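A: How high is the barrier for this molecule?

B: Let us read the drawing before we come to that. `CCNC(=O)c1cc(Oc2ccc(NC(=O)c3cc4ccc[n:1][c:5]4[n:10](-[c:2]4[c:7]([F:6])ccc[cH:8]4)[c:9]3=[O:3])cc2)ccn1`

A: Where do your figures come from?

B: Energies and coordinates were produced by a neural network potential named OrbMol v2.

A: Walk me along the structure, then.

B: At the far end, an ethyl amide sits on a pyridine ring, beside its ring nitrogen. An ether oxygen links that pyridine to a benzene ring, and an amide at the opposite corner of the benzene leads to a fused pair of rings. N1 lies in one ring of that pair and N10 in the other. A further benzene ring hangs on N10.

A: What moves in all of this?

B: The pivot is N10-C2, the bond that carries that last benzene ring. The motion is a turn around the bond that joins two aromatic rings, through the flat form.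

A: What flanks the pivot on each side?

B: Around N10-C2, C7 bears a fluorine, C8 bears a hydrogen, C5 belongs to a fused ring and C9 bears a carbonyl oxygen.

A: Two edges have to slip past two others. Which meets which, and how far do the rings turn on the way?

B: At the transition state C5 faces C8 and C9 faces C7. At the saddle point the angle between the two ring planes comes to 11°; it is about 85° in the form it leaves and about 80° in the form it reaches. At the saddle point the torsion angle C5-N10-C2-C7 comes to 172°.

A: How tight do the contacts get at the two crossings?

B: At the transition state, where C5 meets C8, N1···H8 is down to 2.19 Å. Where C9 passes C7, the nearest approach is O3···F6 at 2.42 Å.

A: Does the pivot bond itself give way, or does the frame bend instead?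

B: N10-C2 keeps the value 1.44 Å from start to end. The angle N10-C2-C8 runs from 121° through 119° in the transition structure to 121°.

A: Now my first question again. How high is it?

B: Values are gas-phase electronic energy, counted from the first minimum. The passage demands a climb of 26.2 kcal/mol to the saddle point. A single initial conformer lies behind the barrier.

A: Does either end lie lower in energy?

B: End minus start is 0.0 kcal/mol, too little to call one the lower.

A: What stands behind those energies?

B: The potential stands in for ωB97M-V/def2-TZVPD.

A: And the other way past, with C5 going by C7?

B: Only this passage was computed, not the one that brings C5 past C7.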